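`COC(=O)[C:3](C#N)=[N+:2]=[N-:1].N#CC[CH:7]=[CH2:4]`

Two bonds have to be made here: C3-C4 forms and N1-C7 forms. Nothing is broken outright. The partners are the diazo compound `COC(=O)[C:3](C#N)=[N+:2]=[N-:1]` and the alkene `N#CC[CH:7]=[CH2:4]`. C3 is the diazo carbon, which carries a methyl ester group and a cyano group. N2 is the middle nitrogen and N1 the terminal one. On the alkene, C4 is the methylene end and C7 bears the cyanomethyl arm. As drawn, C3-N2 drops to a single bond and C4-C7 drops to a single bond. The product `COC(=O)[C@:3]1(C#N)[N:2]=[N:1][C@H:7](CC#N)[CH2:4]1` holds all the labelled atoms in one ring, with the ester and the cyano group both still on C3.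

At the saddle point the reacting atoms form a ring of five atoms, and the ester carbonyl group is turned s-trans to the C3-N2 bond. The saddle point and the minima on both sides of it were optimised at B3LYP-D3(BJ)/def2-SVP. Every other level is a single point on those geometries.

For somebody who wants to quote a barrier for this step, the open questions are plain. How high is the barrier at the level of the geometries? By how much does the number differ when the same structures are evaluated at each of the other levels? Before any energy, the convention: the level is B3LYP-D3(BJ)/def2-SVP in the gas phase and the energies are given in electronic energy, unless something else is named; a barrier is counted from the separated molecules.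

The shifts come ahead of the barriers themselves, one level at a time. With the same structures, going from B3LYP-D3(BJ)/def2-SVP to B3LYP/6-31G(d)//B3LYP-D3(BJ)/def2-SVP, in electronic energy in the gas phase, raises the barrier, counted from the separated molecules, by 7.9 kcal/mol. Next in line, going from B3LYP-D3(BJ)/def2-SVP to PBE0-D3(BJ)/def2-SVP//B3LYP-D3(BJ)/def2-SVP, in electronic energy in the gas phase, moves the barrier, counted from the separated molecules, by 0.3 kcal/mol, which counts as about the same. Keeping that name but changing the basis set, going from B3LYP-D3(BJ)/def2-SVP to PBE0-D3(BJ)/def2-TZVP//B3LYP-D3(BJ)/def2-SVP, in electronic energy in the gas phase, raises the barrier, counted from the separated molecules, by 3.1 kcal/mol. For the remaining level, going from B3LYP-D3(BJ)/def2-SVP to M06-2X/def2-TZVP//B3LYP-D3(BJ)/def2-SVP, in electronic energy in the gas phase, raises the barrier, counted from the separated molecules, by 8.4 kcal/mol.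

Now the barriers, in the same order. At the level of the geometries the cycloaddition has a barrier of 13.0 kcal/mol in electronic energy above the separated molecules at B3LYP-D3(BJ)/def2-SVP in the gas phase. The single point that comes next yields a barrier of 20.9 kcal/mol in electronic energy above the separated molecules at B3LYP/6-31G(d)//B3LYP-D3(BJ)/def2-SVP in the gas phase. After it stands a barrier of 12.7 kcal/mol in electronic energy above the separated molecules at PBE0-D3(BJ)/def2-SVP//B3LYP-D3(BJ)/def2-SVP in the gas phase. The fourth entry is a barrier of 16.1 kcal/mol in electronic energy above the separated molecules at PBE0-D3(BJ)/def2-TZVP//B3LYP-D3(BJ)/def2-SVP in the gas phase. The series closes with a barrier of 21.4 kcal/mol in electronic energy above the separated molecules at M06-2X/def2-TZVP//B3LYP-D3(BJ)/def2-SVP in the gas phase.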